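`CC(C)/[CH:8]=[S+:7]/[O-:5].C1CC1[CH:2]=[CH2:4]>>CC(C)[C@@H:8]1[S:7][O:5][CH2:4][C@H:2]1C1CC1`

`CC(C)/[CH:8]=[S+:7]/[O-:5].Fc1ccccc1[CH:2]=[CH2:4]>>CC(C)[C@H:8]1[S:7][O:5][CH2:4][C@@H:2]1c1ccccc1F`

Read from left to right, both reactions drawn here are of one class: each is a 1,3-dipolar cycloaddition of a sulfine (a thiocarbonyl oxide) to an alkene.

The one change between the two structures is the group on C2: the cyclopropyl member has a three-membered carbon ring there, joined through one of its ring carbons, and the 2-fluorophenyl member has a benzene ring, with fluorine on the ring carbon next to the one attached to C2. The sulfine is the same molecule in both reactions. Its C8 carries an isopropyl group and one hydrogen and is double-bonded to S7, and S7 is bonded to O5, with a formal positive charge on S7 and a formal negative charge on O5. In the alkene partner, C2 is double-bonded to C4, a methylene end. Two bonds form in each reaction: C8-C2 and O5-C4. No bond is drawn as breaking outright; C8-S7 drops to a single bond, and C2-C4 drops to a single bond. C2 is one of the atoms that gain a bond, so the changed group sits directly on a reacting atom. Each product is a saturated five-membered ring, running C8, S7, O5, C4, C2 and back to C8, with no formal charges left. The isopropyl group stays on C8, and the cyclopropyl or 2-fluorophenyl group stays on C2.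

Both members' barriers are counted from the separated molecules; which barrier is the lower is said only for gaps over 1.0 kcal/mol; no structure is optimised anew for either level: the geometries are those of B3LYP-D3(BJ)/def2-SVP; every barrier below is an electronic energy in the gas phase. Each member's transition state is the exo one; the endo paths are not compared here.

For the cyclopropyl member the barrier at B3LYP/def2-SVP is 21.9 kcal/mol, for the 2-fluorophenyl member it is 17.7 kcal/mol; the gap is 4.2 kcal/mol, and the lower barrier is the 2-fluorophenyl member's.

At B3LYP-D3(BJ)/def2-SVP the calculation gives 12.2 kcal/mol for the cyclopropyl member and 6.8 kcal/mol for the 2-fluorophenyl member; between the two lies a gap of 5.4 kcal/mol, the 2-fluorophenyl member being the lower.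

Set against B3LYP/def2-SVP, B3LYP-D3(BJ)/def2-SVP moves the cyclopropyl member's barrier by -9.7 kcal/mol and the 2-fluorophenyl member's by -10.9 kcal/mol; the 2-fluorophenyl member's barrier less the cyclopropyl member's makes a gap of -4.2 kcal/mol before the change and of -5.4 kcal/mol after, a move of 1.2 kcal/mol.

For the 436 pairs counted in this class, which 356 reactions make up, a gap moves by 0.6 kcal/mol in the median where a barrier moves by 10.2 kcal/mol (sizes alone), and by 1.1 kcal/mol or less in eight pairs of ten; among the 280 pairs with a called gap at B3LYP/def2-SVP the order is the same at B3LYP-D3(BJ)/def2-SVP for 250, the other way round for none and too close to call for 30; this pair is one of those counted.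

As for a further pair of this class, what the gap is at B3LYP/def2-SVP serves as the estimate at B3LYP-D3(BJ)/def2-SVP, and 1.1 kcal/mol is what eight of ten keep within; a single barrier is another matter: its median move, 10.2 kcal/mol, is at least twice the gap's, 0.6 kcal/mol; how true either level is lies outside these numbers.

Here the gap moves by 1.2 kcal/mol and so lies beyond the 1.1 kcal/mol that eight of ten keep; the 2-fluorophenyl member has the lower barrier at B3LYP/def2-SVP and at B3LYP-D3(BJ)/def2-SVP alike: the order holds.

How often such an estimate holds was counted on some computed cases of the class; for further cases it may hold less often.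

The def2-SVP basis is too small for the bonds of oxidised sulfur. Outside that comparison, on the same geometries, the more reliable ωB97M-V/def2-TZVP gives barriers of 23.4 kcal/mol for the cyclopropyl member and 18.5 kcal/mol for the 2-fluorophenyl member.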